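On the left of `CN1[CH2:5][C:3](c2ccc(C#N)cc2)=[C:6](C)[CH2:1]1>>Cn1[cH:5][c:3](-c2ccc(C#N)cc2)[c:6](C)[cH:1]1.[H][H]` stands a five-membered ring of one nitrogen and four carbons, and the nitrogen carries a methyl group. C1 and C5 flank that nitrogen, and each is a ring methylene: C1 bears H1 and a second hydrogen, C5 bears H5 and a second hydrogen. C3 and C6 share the one carbon-carbon double bond of the ring and carry no hydrogen. C3, the neighbour of C5, carries a para-cyanophenyl group; C6, the neighbour of C1, carries a methyl group. The molecule is neutral, and so are both products. The step drawn here, read from left to right, is a loss of dihydrogen from a five-membered ring (a 1,4-elimination across the ring). The two hydrogens that leave are H5 on C5 and H1 on C1, one from each carbon next to the nitrogen. H5-C5 breaks and C1-H1 breaks, and H5-H1 forms, the one new bond of the step. Inside the ring, C5-C3 rises to a double bond, C6-C1 rises to a double bond, and C3-C6 drops to a single bond. The ring stays five-membered, since no bond between its atoms is lost. The bonds of the cyano group, of the phenyl ring and of both methyl groups stay as drawn. The product `C[c:6]1[cH:1]n(C)[cH:5][c:3]1-c1ccc(C#N)cc1` is a pyrrole with one hydrogen left on each of C5 and C1, and beside it stands dihydrogen, `[H][H]`. On geometries from B3LYP-D3(BJ)/def2-SVP throughout: electronic energies in the gas phase, with barriers from the reactant at its lowest located minimum. This step's barrier is 45.4 kcal/mol at B3LYP-D3(BJ)/def2-SVP and 46.3 kcal/mol at B3LYP-D3(BJ)/def2-TZVP: it moves by +0.9 kcal/mol. In its class, 149 steps computed alike, the same change comes to +0.9 kcal/mol in the median and to between +0.3 kcal/mol and +1.7 kcal/mol in eight of ten: this step lies inside that span. What to allow for on a next step of this class computed alike: 0.8 kcal/mol around the barrier at B3LYP-D3(BJ)/def2-SVP with the class's median added, as in eight of ten or more of these steps. On this step itself 45.4 kcal/mol with the median added gives 46.3 kcal/mol, 0.0 kcal/mol from the 46.3 kcal/mol at B3LYP-D3(BJ)/def2-TZVP: within that allowance.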